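Look at the reactant `C[C@H]1[C@@H:7]([OH:5])[C@H]1O` as drawn. It is a ring of three carbons: one carries a methyl group, and each of the other two carries a hydroxyl group. The carbon that matters to you is C7. It bears the hydrogen H7 and the oxygen O5, and O5 in turn bears the hydrogen H5. The neighbouring ring carbon keeps its own hydroxyl group untouched.

What has to happen? The products are `C[C@H]1[C:7](=[O:5])[C@H]1O` and `[H][H]`. C7-H7 breaks and O5-H5 breaks. H7-H5 forms, and the two hydrogens leave as a molecule of their own. C7-O5 rises to a double bond. At the transition state the reacting atoms C7, H7, H5 and O5 form a ring of four atoms.

Before any number, what would somebody say who has only these drawings? The forecaster reasoned that a four-membered arrangement forces the two hydrogens close while H7 is pulled away from its natural direction on carbon. The forecaster argued that no helper carries the proton across, so it expected a costly step. The forecaster thought that the three-membered ring would tie H7 more tightly to C7, and it judged that the barrier should land near or somewhat above the usual value for this kind of elimination. On the sequence, the forecaster pictured C7-H7 as the hard bond that would lengthen first, with H7 expected to move toward H5 ahead of the new bond between the hydrogens. The forecaster assumed that so demanding a step would have a late transition state. It also expected a single continuous stage through one saddle point.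

Now walk the path with me. Two conventions come with it. On the energies, what follows is electronic energy at B3LYP-D3(BJ)/def2-SVP in the gas phase wherever nothing else is named, with each barrier counted from the minimum at the reactant end of the path. On the bonds, the charges are IAO charges and the bond orders are of Wiberg's kind, in the IAO basis.

Where do the four atoms stand near the reactant end? Watch the distance between the two hydrogens and the two bonds that still tie them down: 3% into the stretch of the path in which the bonds change, the electronic energy at B3LYP-D3(BJ)/def2-SVP in the gas phase stands at 37.0 kcal/mol above the minimum at the reactant end of the path; H7-H5 is 1.47 Å long (bond order 0.01), C7-H7 is 1.15 Å long (0.90), O5-H5 is 1.01 Å long (0.75).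

How high is the top? For this saddle point the calculation gives a barrier in electronic energy above the minimum at the reactant end of the path at B3LYP-D3(BJ)/def2-SVP in the gas phase that comes to 91.9 kcal/mol. A second level on the same geometry yields a barrier in electronic energy above the minimum at the reactant end of the path at ωB97M-V/def2-TZVP//B3LYP-D3(BJ)/def2-SVP in the gas phase that comes to 93.9 kcal/mol. Set against that height, the blind forecast of 82.0 kcal/mol for the barrier in electronic energy above the minimum at the reactant end of the path at B3LYP-D3(BJ)/def2-SVP in the gas phase was 9.9 kcal/mol too low.

Where on the path does the top sit? The transition state lies at 45% of the stretch of the path in which the bonds change. On its position, then, the blind forecast that the transition state would be late does not hold: judged by how far the bond changes have come, the transition state is central.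

Which bond is how far at that top? You have two statements to go on: at the transition state, H7-H5 is less advanced than C7-H7, and O5-H5 is further along than H7-H5 at the transition state. Concerning the sequence of the carbon-hydrogen and hydrogen-hydrogen bonds over the whole path, the blind forecast that C7-H7 would change before H7-H5 along the path has the numbers leaning in its favour: they put C7-H7 ahead at the transition state, though not by enough on every measure for a firm call.

Does the path pause anywhere between the ends? The forecast that the path would run in one stage holds: along the path the bonds change in one stage.

Finally go to the product end and look at the same three distances once again, now with the hydrogen molecule on its way out: 95% into the stretch of the path in which the bonds change, the electronic energy at B3LYP-D3(BJ)/def2-SVP in the gas phase stands at 58.3 kcal/mol above the minimum at the reactant end of the path; H7-H5 is 0.76 Å long (bond order 0.86), C7-H7 is 1.93 Å long (0.04), O5-H5 is 2.01 Å long (0.00).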